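In `C[Si](C)(C)C/[C:8]([CH-:7][N+:4]#[C:6]C)=[N:9]\C>>C[Si](C)(C)C[c:8]1[cH:7][n:4][c:6](C)[n:9]1C`, C8 carries a trimethylsilylmethyl group, N9 a methyl group, C6 a methyl group and C7 one hydrogen, while N4 carries no group at all.

As drawn, from left to right, this step is a ring closure of a C-imidoyl nitrile ylide to an imidazole.

How are these atoms joined in the reactant? They form an open run of five atoms. C6 is tied to N4 by a triple bond, N4 to C7 by a single bond, C7 to C8 by a single bond, and C8 to N9 by a double bond. C6 and N9 are the two ends of this run, and the ends are not bonded to each other.

Where do the formal charges stand? N4 bears a positive charge and C7 a negative charge, side by side in the run, and the molecule as a whole is neutral.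

Which bond is new? C6-N9 forms and joins the two ends of the run. It is the one bond that forms, and no bond breaks.

What becomes of the bonds already there? C8-N9 drops to a single bond and C7-C8 rises to a double bond. C6-N4 is a triple bond in the reactant and a double bond in the drawn product.

Do the groups take part? No bond to a methyl group, to the trimethylsilylmethyl group or to the hydrogen changes as drawn.

What does the product hold that the reactant lacks? It holds a five-membered ring, the imidazole `C[c:6]1[n:4][cH:7][c:8](C[Si](C)(C)C)[n:9]1C`, and it has no formal charges. In the ring, C6 and N9 each bear their methyl group, C8 bears the trimethylsilylmethyl group, C7 bears its hydrogen, and N4 bears no group.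

Counted from the reactant at its lowest located minimum; in this class one molecule passes through the saddle point; all at B3LYP-D3(BJ)/def2-SVP, geometries and harmonic frequencies too, as an ideal gas at 298.15 K and 1 atm. From electronic to Gibbs free energy a barrier adds three changes: zero-point energy, thermal enthalpy, and entropy times minus the temperature. A correction of +0.2 kcal/mol leads from 2.8 kcal/mol in electronic energy to 3.0 kcal/mol in free energy. One molecule keeps its translation and nearly all its rotation: the entropy term alone comes to +0.8 kcal/mol. Over 43 counted reactions of the class: a median of +0.7 kcal/mol, +0.2 kcal/mol to +1.1 kcal/mol for four in five; here it lies at the lower end of that range. For a further reaction of the class: its electronic barrier plus 0.7 kcal/mol, margin 0.5 kcal/mol: enough in at least four of five counted reactions. Here: 3.5 kcal/mol by the sum, 3.0 kcal/mol by the calculation: 0.5 kcal/mol apart, inside the margin.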